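`N/[CH:4]=[CH:7]/[N:9]=[CH2:2]`

One bond has to be made here: C4-C2 forms, joining the free methylene end to the carbon that carries the amino group. Nothing breaks outright. In the open chain `N/[CH:4]=[CH:7]/[N:9]=[CH2:2]` the atoms run C4, C7, N9, C2, with a double bond between C4 and C7 and another between N9 and C2. In the product `N[CH:4]1[CH2:2][N:9]=[CH:7]1` those double bonds are gone. C7-C4 drops to a single bond, C2-N9 drops to a single bond, and C7-N9 rises to a double bond. So the chain folds its two ends onto each other and the double bond moves to the middle. At the saddle point the reacting atoms form a ring of four atoms.

For somebody who wants to know whether such a closure is within reach, the number to ask for is the height of the barrier. A barrier always belongs to some level of theory, though. How high is this one at the level where the geometries were found? What do the other levels give on those same structures? And how much does the dispersion term matter for a molecule of this size?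

A word on conventions comes before any number: barriers are counted from the minimum at the reactant end of the path; unless something else is named they are given in electronic energy, in the gas phase, at B3LYP-D3(BJ)/def2-SVP.

As for the climb from the open chain to the saddle point, the barrier in electronic energy above the minimum at the reactant end of the path in the gas phase, always with the saddle point and the minima on both sides as optimised at B3LYP-D3(BJ)/def2-SVP, comes to 34.5 kcal/mol at B3LYP-D3(BJ)/def2-SVP, 34.7 kcal/mol at B3LYP/def2-SVP, 34.0 kcal/mol at M06-2X/def2-TZVP and 32.4 kcal/mol at ωB97M-V/def2-TZVP.

The other question about this step is where the closed product ends up against the open chain. At the geometry's own level the calculation gives a 12.7 kcal/mol reaction energy in electronic energy between the minima at the two ends of the path at B3LYP-D3(BJ)/def2-SVP in the gas phase. Leaving the dispersion term out, it gives a 12.8 kcal/mol reaction energy in electronic energy between the minima at the two ends of the path at B3LYP/def2-SVP//B3LYP-D3(BJ)/def2-SVP in the gas phase. The next level in the series yields an 8.4 kcal/mol reaction energy in electronic energy between the minima at the two ends of the path at M06-2X/def2-TZVP//B3LYP-D3(BJ)/def2-SVP in the gas phase. The remaining level yields a 5.9 kcal/mol reaction energy in electronic energy between the minima at the two ends of the path at ωB97M-V/def2-TZVP//B3LYP-D3(BJ)/def2-SVP in the gas phase.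

Now the shifts of the barrier, taken in that same order of levels. On the dispersion term, the calculation finds that at B3LYP-D3(BJ)/def2-SVP, in electronic energy, the D3(BJ) dispersion term moves the barrier, counted from the minimum at the reactant end of the path, by 0.1 kcal/mol, which counts as about the same. Going on, set against B3LYP-D3(BJ)/def2-SVP, M06-2X/def2-TZVP//B3LYP-D3(BJ)/def2-SVP moves the barrier, counted from the minimum at the reactant end of the path, by 0.5 kcal/mol, which counts as about the same, both in electronic energy in the gas phase. Finally, set against B3LYP-D3(BJ)/def2-SVP, ωB97M-V/def2-TZVP//B3LYP-D3(BJ)/def2-SVP lowers the barrier, counted from the minimum at the reactant end of the path, by 2.2 kcal/mol, both in electronic energy in the gas phase.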